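`Br/[CH:7]=[CH:3]/[CH:4]=[CH2:8].O=C/[CH:9]=[CH:5]/Cl`

Six atoms make up the ring in which the bonds change: C7, C3, C4 and C8 from the diene `C=C/C=C/Br`, C9 and C5 from the partner. The whole step, with its labels, is `Br/[CH:7]=[CH:3]/[CH:4]=[CH2:8].O=C/[CH:9]=[CH:5]/Cl>>O=C[C@H:9]1[C@H:7](Br)[CH:3]=[CH:4][CH2:8][C@@H:5]1Cl`. Two bonds form, C8-C5 and C7-C9. The diene is the same in both reactions, and the partner carries an aldehyde group on C9 in both. On C5 the partner carries chlorine in the chloro member, `O=C/[CH:9]=[CH:5]/Cl`, and a methoxy group in the methoxy member, `CO/[CH:5]=[CH:9]/C=O`. The group that varies sits directly on a reacting atom: C5 is the carbon where the new bond C8-C5 forms.

What has to be known? How high is each barrier? Is the bond at the varied carbon the same at both transition states? Does the other new bond differ too? Where does each reaction end?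

Energies come first, and for them the level is ωB97M-V/def2-TZVP//B3LYP-D3(BJ)/def2-SVP in the gas phase and the energies are given in electronic energy, unless something else is named; a barrier is counted from the separated molecules. Each member's transition state is the exo one; the endo paths are not compared here. The calculation answers the first question at once: going from the methoxy member to the chloro member lowers the barrier in electronic energy above the separated molecules at ωB97M-V/def2-TZVP//B3LYP-D3(BJ)/def2-SVP in the gas phase by 5.8 kcal/mol, from 24.2 kcal/mol to 18.4 kcal/mol.

That figure leaves the structures open. The bond to look at next is the one that ends on the varied carbon, C8-C5. How long is it at each transition state? In the optimised structures, C8-C5 at the transition state of the methoxy member, 1.95 Å, is shorter than that bond at the transition state of the chloro member, 2.05 Å.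

A distance is one measure, and a sceptic wants a second one. For that second measure, the bond orders are of Wiberg's kind, in the IAO basis, at B3LYP-D3(BJ)/def2-SVP. Has the bond moved as far in each member? Computed, the share of its change in bond order that C8-C5 has made at the transition state of the chloro member, 46%, is smaller than that at the transition state of the methoxy member, 52%.

Then C7-C9, whose carbon C9 is bonded to C5 and bears the aldehyde group. Here the two members are about the same in the C7-C9 distance and the share of its change in bond order that C7-C9 has made, all at the transition state.

Which of the two new bonds has come further inside each member? For the chloro member, C8-C5 at the transition state of the chloro member, 2.05 Å, is shorter than C7-C9, 2.51 Å, and at the transition state of the chloro member, C8-C5 is further along than C7-C9. For the methoxy member, C8-C5 at the transition state of the methoxy member, 1.95 Å, is shorter than C7-C9, 2.48 Å, and at the transition state of the methoxy member, C8-C5 is further along than C7-C9.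

Where on the path do these saddle points stand? Here the transition state is early in both members.

And where does each reaction end? For the two products, the reaction energy in electronic energy between the separate, relaxed molecules of the two sides at ωB97M-V/def2-TZVP//B3LYP-D3(BJ)/def2-SVP in the gas phase for the methoxy member, -38.9 kcal/mol, is higher than that for the chloro member, -47.0 kcal/mol.

What do the barriers look like at the level of the geometries? There, the barrier in electronic energy above the separated molecules at B3LYP-D3(BJ)/def2-SVP in the gas phase for the chloro member, 11.0 kcal/mol, is lower than that for the methoxy member, 17.2 kcal/mol.

Does the C8-C5 distance at the transition state go along with the barrier in this pair?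

In this pair the lower barrier in electronic energy above the separated molecules at ωB97M-V/def2-TZVP//B3LYP-D3(BJ)/def2-SVP in the gas phase goes with the longer C8-C5 distance at the transition state.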